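In `[O:6]=[C:4](O)O` the carbon C4 carries two hydroxyl groups and is doubly bonded to O6. In `[CH2:2]=[CH:3]N` the amino group stands on C3, and next to it lies C2, a methylene end. The product `N[CH:3]1[CH2:2][O:6][C:4]1(O)O` retains these groups: the amino group stays on C3, the two hydroxyl groups stay on C4, and C3, C4, O6 and C2 now make up a four-membered ring. Reading the drawn structures, C4-C3 forms and O6-C2 forms. In the same step C3-C2 drops to a single bond, and C4-O6 drops to a single bond. At the saddle point the reacting atoms form a ring of four atoms.

This saddle point and the minima on both sides were optimised at B3LYP-D3(BJ)/def2-SVP in the gas phase, and every other level discussed here is a single point on those geometries. How high does the saddle point stand, and how far does that number differ from level to level? Which way does each shift go?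

Barriers are counted from the separated molecules; unless something else is named they are given in electronic energy, in the gas phase, at B3LYP-D3(BJ)/def2-SVP. For this step the calculation finds a barrier of 69.2 kcal/mol in electronic energy above the separated molecules at B3LYP-D3(BJ)/def2-SVP in the gas phase. The next level keeps the basis set, leaves out the dispersion term and gives a barrier of 73.9 kcal/mol in electronic energy above the separated molecules at B3LYP/def2-SVP//B3LYP-D3(BJ)/def2-SVP in the gas phase. The last level changes functional and basis set alike and gives a barrier of 70.0 kcal/mol in electronic energy above the separated molecules at M06-2X/def2-TZVP//B3LYP-D3(BJ)/def2-SVP in the gas phase.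

The shifts against the level of the geometry can now be taken in that same order. At B3LYP-D3(BJ)/def2-SVP, in electronic energy, the D3(BJ) dispersion term lowers the barrier, counted from the separated molecules, by 4.7 kcal/mol. With functional and basis set both changed, going from B3LYP-D3(BJ)/def2-SVP to M06-2X/def2-TZVP//B3LYP-D3(BJ)/def2-SVP, in electronic energy in the gas phase, moves the barrier, counted from the separated molecules, by 0.7 kcal/mol, which counts as about the same.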